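Look at what sits on the reacting atoms in this reaction: `CC(C)/[CH:3]=[S+:7]/[O-:1].CCOC(=O)[C:8]#[CH:2]>>CCOC(=O)[C:8]1=[CH:2][C@@H:3](C(C)C)[S:7][O:1]1`. The step drawn here, read from left to right, is a 1,3-dipolar cycloaddition of a sulfine (a thiocarbonyl oxide) to an alkyne. Start with the sulfine. C3 carries one hydrogen and an isopropyl group, and a double bond joins it to S7. S7 carries a formal positive charge and is bonded to O1, which carries a formal negative charge. The reacting atoms of this molecule therefore form a chain of three: C3, S7, O1. What does the alkyne bring? It brings two carbons, C2 and C8, joined by a triple bond. C2 carries one hydrogen. C8 carries the ethyl ester group, attached through the carbonyl carbon, so the ester stands directly on a reacting atom.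

Which bonds have to change? Two bonds form, one at each end of the chain. C3-C2 is a new bond between the isopropyl-bearing carbon and the hydrogen-bearing carbon of the alkyne. O1-C8 is a new bond between the oxygen and the ester-bearing carbon. In the same step, C3-S7 drops to a single bond, and C2-C8 drops from a triple to a double bond.

And what is new in the product? It has a ring of five atoms, with sulfur and oxygen bonded to each other in it, and neither of them now bears a formal charge. C3 now bears a hydrogen, the isopropyl group, C2 and S7, and it is drawn as a stereocentre of one configuration. C8 bears the ester group and O1, and C2 keeps its hydrogen.

On geometries from B3LYP-D3(BJ)/def2-SVP throughout: electronic energies in the gas phase, with barriers from the separated molecules. This step's barrier is 18.8 kcal/mol at M06-2X/def2-TZVP and 18.8 kcal/mol at ωB97M-V/def2-TZVP: it moves by 0.0 kcal/mol. Among the 511 steps of its class computed alike the median move is -0.5 kcal/mol; between -1.1 kcal/mol and +0.2 kcal/mol lie eight of ten: this step lies inside that span. The class's median move, -0.5 kcal/mol, is small: what counts on a next step of this class computed alike is the allowance: the barrier at M06-2X/def2-TZVP with the median added came within 0.7 kcal/mol of the barrier at ωB97M-V/def2-TZVP in eight of ten or more of these steps. For this step too the sum came within the allowance: 18.3 kcal/mol, 0.5 kcal/mol from its barrier at ωB97M-V/def2-TZVP.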